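`Cl[C:8]1=[CH:6][CH:4]=[CH:1]C1.O=C[C:7](F)=[CH2:9]`

Chlorine sits on one reacting carbon, C8, and fluorine and a formyl group share another, C7, in `Cl[C:8]1=[CH:6][CH:4]=[CH:1]C1.O=C[C:7](F)=[CH2:9]>>O=C[C@:7]1(F)[C@@:8]2(Cl)C[C@H:1]([CH:4]=[CH:6]2)[CH2:9]1`. The step drawn here, read from left to right, is a Diels-Alder reaction. The diene is `Cl[C:8]1=[CH:6][CH:4]=[CH:1]C1`, a five-membered carbon ring that contains two double bonds, C8-C6 and C4-C1, linked through the single bond C6-C4. The four carbons C8, C6, C4 and C1 make up the conjugated unit, and the remaining ring atom, a methylene group, joins its two ends, C8 and C1. C8 carries chlorine and no hydrogen, while C6, C4 and C1 carry one hydrogen each. The partner is `[CH2:9]=[C:7](F)C=O`, a propenal with fluorine on the carbon next to the carbonyl group. In its double bond C7-C9, C7 bears fluorine and the formyl group and no hydrogen, and C9 is a methylene end with two hydrogens. Two bonds form: C8-C7 joins the chlorine-bearing carbon to the fluorine-bearing carbon, and C1-C9 joins the other end of the diene to the methylene end. No bond breaks. In the same step, C8-C6 drops to a single bond, C4-C1 drops to a single bond, C7-C9 drops to a single bond, and C6-C4 rises to a double bond. The transition state is endo, with the formyl group s-cis to the double bond C7-C9, and its reacting atoms form a ring of six atoms. The product `O=C[C@@:7]1(F)[CH2:9][C@H:1]2[CH:4]=[CH:6][C@:8]1(Cl)C2` holds a new six-membered carbon ring, made of C7, C8, C6, C4, C1 and C9 and spanned by the methylene group between C8 and C1; C8 is now a bridgehead bearing chlorine, C7 bears fluorine and the formyl group, and C6-C4 is the one double bond between carbons. The geometries come from B3LYP-D3(BJ)/def2-SVP; the barriers, electronic energies in the gas phase, count from the separated molecules. The barrier of this step: 5.7 kcal/mol at B3LYP-D3(BJ)/def2-SVP; 9.9 kcal/mol at B3LYP-D3(BJ)/def2-TZVP; the move, +4.2 kcal/mol. In its class, 3,831 steps computed alike, the same change comes to +4.1 kcal/mol in the median and to between +3.3 kcal/mol and +5.1 kcal/mol in eight of ten: this step lies inside that span. Add the class's median to a barrier at B3LYP-D3(BJ)/def2-SVP: in eight of ten or more of these steps the sum lay within 1.0 kcal/mol of the barrier at B3LYP-D3(BJ)/def2-TZVP; on a next step of the class allow for as much. Held against this step: the sum, 9.8 kcal/mol, lies 0.1 kcal/mol from the barrier at B3LYP-D3(BJ)/def2-TZVP, 9.9 kcal/mol: inside the allowance.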